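The drawing `[CH2:5]=[S+:2][O-:1].COC(=O)[CH:9]=[CH2:6]>>COC(=O)[C@H:9]1[CH2:5][S:2][O:1][CH2:6]1` has the ester group sitting directly on C9, and C6, the other end of the alkene, carries two hydrogens and nothing else. The alkene partner is `[CH2:6]=[CH:9]C(=O)OC`, so the ester carbonyl carbon is bonded to C9 and stands two bonds away from C6. The sulfur partner is `[CH2:5]=[S+:2][O-:1]`, three atoms in a row: C5, a methylene end with two hydrogens, is double-bonded to S2, and S2 is singly bonded to O1. As drawn, S2 carries a positive formal charge and O1 a negative one. No substituent sits on C5, S2 or O1, so the ester on C9 is the one group in the whole reaction beyond hydrogen at the reacting atoms.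

Read as a synthetic chemist reads it, this is a cycloaddition: a three-atom unit, C5, S2 and O1, adds across the two carbons of an alkene. The labels across the arrow say which end goes where. C5-C9 forms, so the methylene carbon of the sulfur partner lands on the ester-bearing carbon. O1-C6 forms, so the oxygen lands on the unsubstituted end. Two bonds form in the same step. C5-S2 drops to a single bond, and C9-C6 drops to a single bond as well. S2-O1 is drawn single on both sides of the arrow.

The product `COC(=O)[C@@H:9]1[CH2:6][O:1][S:2][CH2:5]1` is a five-membered ring running C9, C5, S2, O1, C6 and back to C9. Sulfur and oxygen are bonded to each other in it, the formal charges are gone, and the ester stays on C9 as the ring's one substituent. C9 now carries four different groups: hydrogen, the ester, C5 and C6.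

At the saddle point of this step the reacting atoms form a ring of five atoms, and the arrangement is endo, with the ester carbonyl group s-trans to the reacting C9-C6 double bond.

Each number in a solvent rests on single points at the gas-phase geometries, in electronic energy at B3LYP-D3(BJ)/def2-SVP, and is set against the gas phase; the barrier is counted from the complex of the two partners; up to 0.5 kcal/mol counts as about the same. The calculation finds a barrier of 13.9 kcal/mol in the gas phase. Acetonitrile raises the barrier by 0.6 kcal/mol in the conductor-like model and lowers it by 0.1 kcal/mol in SMD: the second counts as about the same as in the gas phase. Toluene raises the barrier by 0.3 kcal/mol in the conductor-like model and lowers it by 0.2 kcal/mol in SMD: both count as about the same as in the gas phase. In the conductor-like model the barrier comes out about the same in acetonitrile and in toluene: 0.3 kcal/mol apart. The charges are IAO charges. The labelled atoms are O1, S2 and the methylene carbon C5 of the sulfur partner and the alkene carbons C6 and C9 of the ester partner; C5-C9 and O1-C6 form, and C5-S2 and C9-C6 drop to single bonds. Signs aside, the labelled atoms bear 0.51 e less charge at the transition state than at the reactant end of the path. Of every 100 of the 7,221 steps computed alike whose labelled atoms bear over 0.10 e less charge, signs aside, at the transition state, acetonitrile in the conductor-like model lowers the barrier in 31, leaves it about the same in 37 and raises it in 32: this step is one of the 32 with the higher barrier; in SMD acetonitrile leaves this step's barrier about the same. Oxidised sulfur needs a larger basis than def2-SVP. B3LYP-D3(BJ)/def2-SVP puts this step's gas-phase barrier too low: on the same geometries ωB97M-V/def2-TZVP gives 22.2 kcal/mol.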